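`C[N-:6][N+:4]#[C:2]c1ccc(F)cc1.CO[C:8]#[CH:1]>>CO[c:8]1[c:2](-c2ccc(F)cc2)[n:4][n:6](C)[cH:1]1`

`C[N-:6][N+:4]#[C:2]C(F)(F)F.CO[C:8]#[CH:1]>>CO[c:8]1[c:2](C(F)(F)F)[n:4][n:6](C)[cH:1]1`

Taken from left to right as drawn, the one reaction is a 1,3-dipolar cycloaddition of a nitrile imine to an alkyne and so is the other.

The single change between the two reactions is the group on C2: the 4-fluorophenyl member carries a 4-fluorophenyl group there, the trifluoromethyl member a trifluoromethyl group. Each left-hand side holds two molecules. One is the nitrile imine, an open chain of C2, N4 and N6, with a triple bond C2-N4, a formal positive charge on N4, a formal negative charge on N6 and a methyl group on N6. The other is the alkyne, with a triple bond C8-C1, a methoxy group on C8 and a hydrogen on C1. Each right-hand side holds one molecule, a pyrazole whose five-membered ring runs N6, N4, C2, C8, C1 and back to N6, and it carries no formal charges. In both members the right-hand side has two bonds that the left-hand side lacks: C2-C8 and N6-C1 are new bonds, and they close the ring. No bond is gone: C2-N4 and C8-C1, triple on the left-hand side, stand as ring bonds on the right-hand side. The changed group sits directly on C2, an atom whose bonds change, on each side: on the left-hand side at the carbon end of the nitrile imine, and on the right-hand side on the ring carbon between N4 and C8.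

Two reaction energies within 1.0 kcal/mol of each other are too close to call; otherwise the more negative one is named as the lower; either member's reaction energy is a difference between the separate, relaxed molecules of the two sides: right-hand side less left-hand side; neither the kind of energy nor the medium changes: each number is an electronic reaction energy in the gas phase; the structures of reactants and products were optimised once, at B3LYP-D3(BJ)/def2-SVP, and both levels use them. Taken at B3LYP-D3(BJ)/def2-SVP, the reaction energy is -116.9 kcal/mol in the 4-fluorophenyl member's case and -119.6 kcal/mol in the trifluoromethyl member's, so that the trifluoromethyl member lies 2.7 kcal/mol lower. At B3LYP-D3(BJ)/def2-TZVP the reaction energy of the 4-fluorophenyl member is -107.6 kcal/mol and that of the trifluoromethyl member -110.4 kcal/mol; the trifluoromethyl member's reaction energy is the lower of the two, by 2.8 kcal/mol. Subtracting the 4-fluorophenyl member's reaction energy from the trifluoromethyl member's gives the energy of a formal exchange: the trifluoromethyl member's reaction forwards, the 4-fluorophenyl member's backwards. The step from B3LYP-D3(BJ)/def2-SVP to B3LYP-D3(BJ)/def2-TZVP changes the reaction energy of the 4-fluorophenyl member by +9.3 kcal/mol and that of the trifluoromethyl member by +9.2 kcal/mol; that takes the difference from -2.7 kcal/mol to -2.8 kcal/mol: a change of 0.1 kcal/mol. From 136 reactions of this class 114 pairs were formed and counted: a pair's difference changes by a median of 0.5 kcal/mol, against 8.6 kcal/mol for a reaction energy alone, both as sizes; in eight pairs out of ten the change is 0.9 kcal/mol or less; for the 87 pairs that can be ranked at B3LYP-D3(BJ)/def2-SVP, the ranking at B3LYP-D3(BJ)/def2-TZVP is the same in 85, reversed in none and too close to call in 2; this pair was itself counted. If a further pair from the class is to be judged, carry the difference at B3LYP-D3(BJ)/def2-SVP over unchanged; eight times out of ten the difference at B3LYP-D3(BJ)/def2-TZVP lies within 0.9 kcal/mol of that; the lower member stays the lower in 85 of 87 pairs that can be ranked; the 0.5 kcal/mol of a difference compares with 8.6 kcal/mol for a reaction energy on its own: at least double; the accuracy of either level is not what these counts test. This pair: a change of 0.1 kcal/mol in the difference, within the 0.9 kcal/mol that covers eight pairs in ten; at B3LYP-D3(BJ)/def2-SVP as at B3LYP-D3(BJ)/def2-TZVP, the lower reaction energy belongs to the trifluoromethyl member.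

How often such an estimate holds was counted on some computed cases of the class; for further cases it may hold less often.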